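Let's start with what you can read straight off the drawing: `c1cc([C@@H:7]([C:2]#[CH:6])[O:4][CH:5]=[CH2:1])ccn1>>c1cc([CH:7]=[C:2]=[CH:6][CH2:1][CH:5]=[O:4])ccn1`. What sits on C7? A hydrogen, a pyridine ring, the oxygen O4 and the alkyne carbon C2. What sits on O4 on its other side? The vinyl group, with C5 bonded to the oxygen and C1 as its methylene end. And the alkyne? C2 is tied to C7, and C6 is the terminal carbon, with one hydrogen and no substituent. Trace the chain and you get C1, C5, O4, C7, C2, C6, so its two ends are the carbons that meet.

Now the right-hand side. The pyridine ring stays on C7, and C7 now belongs to an allene that runs through C2 to C6. C5 has become an aldehyde carbon, and C1 is a methylene group between C5 and C6.

Which bonds have to change? C1-C6 forms and O4-C7 breaks. C5-O4 rises to a double bond, and C1-C5 drops to a single bond. C7-C2 rises to a double bond, and C2-C6 goes from triple to double. As drawn, from left to right, this step is a propargyl Claisen-type [3,3]-sigmatropic rearrangement to an allene.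

What could you say from the structures alone? Let me give you the reasoning of a forecaster who saw no numbers. How many stages? The forecaster pictured the six atoms as one cyclic array. It concluded that the path should pass a single cyclic transition state with no intermediate, so the path should run in one stage.

Which bond should move first? The forecaster reasoned that the pyridine ring would stabilise radical and cationic character at C7 as the carbon-oxygen bond loosened, though it was probably mistaken about the cationic part, since this electron-poor ring gives little support to a positive charge there. It thought that the unsubstituted terminus C6 would be poorly polarisable, so the new bond should be only partly made at that stage. The forecaster expected O4-C7 to change earlier along the path than C1-C6.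

Where should the transition state lie? The forecaster reasoned that a step creating a strong carbonyl double bond should have its transition state before the midpoint. The forecaster judged that the geometric demands of the cyclic array would keep it central. And the height of the barrier? The forecaster reasoned that bending the linear alkyne would cost energy, and it thought that the ring on C7 would ease bond breaking.

Now let's walk the path, with one convention settled at the outset: energies are given in electronic energy at B3LYP-D3(BJ)/def2-SVP in the gas phase, unless something else is named, and a barrier is counted from the minimum at the reactant end of the path. One more for the bonds: bond orders are Wiberg bond orders in the IAO basis. Which two distances do you watch? C1-C6 and O4-C7. In the calculation, 26% into the stretch of the path in which the bonds change, the electronic energy at B3LYP-D3(BJ)/def2-SVP in the gas phase stands at 20.2 kcal/mol above the minimum at the reactant end of the path; C1-C6 is 2.54 Å long (bond order 0.12), O4-C7 is 1.68 Å long (0.68).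

Where is the top of the climb? The transition state comes at 40% of the stretch of the path in which the bonds change. How high is that point? The calculation gives a barrier in electronic energy above the minimum at the reactant end of the path at B3LYP-D3(BJ)/def2-SVP in the gas phase that comes to 23.0 kcal/mol. Beside it stands a barrier in electronic energy above the minimum at the reactant end of the path at ωB97M-V/def2-TZVP//B3LYP-D3(BJ)/def2-SVP in the gas phase that comes to 29.1 kcal/mol. On the height of the climb, the blind forecast of 27.0 kcal/mol for the barrier in electronic energy above the minimum at the reactant end of the path at B3LYP-D3(BJ)/def2-SVP in the gas phase lies 4.0 kcal/mol over the calculated value.

What do the two bonds look like at the top? At the transition state, C1-C6 is less advanced than O4-C7. The blind forecast that the transition state would be central does not hold: judged by how far the bond changes have come, the transition state is early. Turning to the sequence of the two bond changes, the forecast that O4-C7 would change before C1-C6 along the path has the numbers leaning in its favour: they put O4-C7 ahead, though not by enough on every measure for a firm call.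

Now go on past the transition state and keep your eye on the same pair of distances. On the computed path, 49% into the stretch of the path in which the bonds change, the electronic energy at B3LYP-D3(BJ)/def2-SVP in the gas phase stands at 21.8 kcal/mol above the minimum at the reactant end of the path; C1-C6 is 2.30 Å long (bond order 0.35), O4-C7 is 1.97 Å long (0.34). The point at 49% of that stretch is not the path's end: its energy stands 51.4 kcal/mol above the minimum at the product end of the path. The computed step has a reaction energy in electronic energy between the minima at the two ends of the path at B3LYP-D3(BJ)/def2-SVP in the gas phase that comes to -29.6 kcal/mol.

And the path as a whole? The blind forecast that the path would run in one stage holds: the path has a single stage.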